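In `c1ccc([C:4]#[N+:9][CH2-:2])cc1` a phenyl ring stands on C4, and C4 is joined by a triple bond to N9, which bears a formal positive charge. N9 carries C2, a methylene end with two hydrogens and a formal negative charge. In `C[C:1](CF)=[O:7]` the carbonyl carbon C1 bears a methyl group and a fluoromethyl group, and its double bond goes to O7. The step as drawn is `c1ccc([C:4]#[N+:9][CH2-:2])cc1.C[C:1](CF)=[O:7]>>C[C@:1]1(CF)[C:4](c2ccccc2)=[N:9][CH2:2][O:7]1`. As drawn, from left to right, this step is a 1,3-dipolar cycloaddition of a nitrile ylide to a carbonyl group.

Two bonds form, C4-C1 and C2-O7. The three atoms C4, N9 and C2 enter the new ring from one molecule, C1 and O7 from the other. In the drawn product C1-O7 drops to a single bond, and C4 keeps its phenyl ring and carries a double bond to N9. C1 bears four different groups there: the methyl group, the fluoromethyl group, O7 and C4. O7 is bonded to both C1 and C2, and C2 is a methylene group between N9 and O7. Both formal charges of the reactant are gone in the product. The ring of the drawn molecule has five members, one nitrogen and one oxygen among them.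

For the energies that follow, the level is B3LYP-D3(BJ)/def2-SVP in the gas phase, the energies are given in electronic energy and a barrier is counted from the complex of the two partners, unless something else is named. Likewise, bond orders are Wiberg bond orders in the IAO basis. Along the path the bonds change in one stage.

Where does the transition state lie? The transition state comes at 44% of the stretch of the path in which the bonds change. The atoms to look at there are C4, C1, C2 and O7: the point at 44% of the stretch of the path in which the bonds change has an electronic energy at B3LYP-D3(BJ)/def2-SVP in the gas phase of 5.3 kcal/mol above the complex of the two partners, with 2.14 Å for C4-C1 (bond order 0.37), 2.31 Å for C2-O7 (0.19). How high is the transition state? The calculation gives a barrier that comes to 5.3 kcal/mol in electronic energy above the complex of the two partners at B3LYP-D3(BJ)/def2-SVP in the gas phase. Beside it stands a barrier that comes to 5.7 kcal/mol in electronic energy above the complex of the two partners at ωB97M-V/def2-TZVP//B3LYP-D3(BJ)/def2-SVP in the gas phase. How far have the two forming bonds changed at the transition state? At the transition state the two forming bonds stand, on average, at 28% of their change in bond order; under 40% counts as early and over 60% as late, so it is early; the per cent of the stretch measures something else, the place on the way.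

Which lengths and bond orders do C4-C1 and C2-O7 reach at the far side of the stretch in which the bonds change? The point at 98% of the stretch of the path in which the bonds change has an electronic energy at B3LYP-D3(BJ)/def2-SVP in the gas phase of 36.9 kcal/mol below the complex of the two partners, with 1.64 Å for C4-C1 (bond order 0.91), 1.55 Å for C2-O7 (0.87). At 98% of that stretch the path is not yet at its end: the energy there lies 9.8 kcal/mol above the minimum at the product end of the path. The step has a reaction energy that comes to -46.7 kcal/mol in electronic energy between the minima at the two ends of the path at B3LYP-D3(BJ)/def2-SVP in the gas phase.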